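On seeing `n1cc(cc(C/[C:4]([O:7][CH2:1][CH:8]=[CH2:6])=[CH:2]/c2ccccc2)c1Cl)-c1cc2sc(nc2cc1)NC(=O)C>>c12nc(sc2cc(cc1)-c1cnc(c(C[C:4]([C@@H:2]([CH2:6][CH:8]=[CH2:1])c2ccccc2)=[O:7])c1)Cl)NC(=O)C`, the forecaster thought of the unsubstituted parent ether as the base for the barrier.

In kind, the step is a Claisen shift of an allyl enol ether.

Which bonds change? In the reactant C2 bears the phenyl group, and C4 bears O7 and a methylene group linked to a chlorinated pyridine ring. Between the two drawn structures C1-O7 breaks and C6-C2 forms. C4-C2 becomes single and O7-C4 rises to a double bond. C6-C8 becomes a single bond and C8-C1 becomes a double bond. The product carries a new stereocentre at C2 and a terminal alkene.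

How high should the barrier be? The forecaster reasoned that the alkyl substituent on C4 would stabilise the developing carbonyl and lower the barrier a little. The phenyl group on C2 was thought to have two effects. It should lose some conjugation as C2 pyramidalises. It might also stabilise partly radical or anion-like character at C2. The forecaster expected these two effects to roughly cancel, with a small net lowering. The forecaster argued that the heteroaryl tail was too remote to matter. The forecaster concluded that the barrier would stand a little below the parent's.

How long should the changing bonds be at the transition state? The forecaster pictured a structure early in bond making and advanced in bond breaking. C1-O7 should be stretched, while C6-C2 should remain long. The forecaster reasoned that donor substitution at C4 and the benzylic nature of C2 would make the structure slightly looser than the parent's, with more cleavage. The forecaster expected the phenyl group on C2 to keep C6-C2 long as well.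

What does the calculation say of the height? Behind the energies and structures stands OrbMol v2, a neural network potential. Counting starts at the path's first minimum, with gas-phase electronic energy. The computation finds a 26.6 kcal/mol barrier, and the blind guess of 27.0 kcal/mol for the barrier lay 0.4 kcal/mol too high. Next comes a reaction energy that comes to -18.8 kcal/mol between the path's two minima. The path was followed from a single initial conformer.

What do the bonds look like at the transition state? The Wiberg bond orders were taken from GFN2-xTB. The two bonds drawn as forming and breaking show a C6-C2 bond order of 0.28 at the transition state and a C1-O7 bond order of 0.42. Around O7 stand a C4-C2 bond order of 1.42 and an O7-C4 bond order of 1.39. The allyl part has a C8-C1 bond order of 1.39 and a C6-C8 bond order of 1.56.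

How long is the carbon-oxygen bond? The optimised structure has C1-O7 at 1.43 Å at the path's reactant end. The saddle point shows C1-O7 of length 1.93 Å at the transition state, and the guess of 2.00 Å for C1-O7 was 0.07 Å too long.

And the new carbon-carbon bond? It comes out with C6-C2 measuring 1.55 Å at the path's product end. The computed saddle point has a C6-C2 length of 2.30 Å at the transition state. The guess of 2.33 Å for C6-C2 came out 0.03 Å too long. The potential aims to copy ωB97M-V in def2-TZVPD. The energy of the saddle point was lowered by three tenths of a kcal/mol, a shift fitted to DFT on similar steps.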